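Look first at what the forecaster had in front of it, and at what it lacked. It had the drawings, the list of bonds that change and the setting of the calculation, and it had no number from that calculation. You are in the same seat now, so here is the reaction as drawn: `CCCCCCCC[N@H+:10]([C@@H]1[C@H](O)[C@@H](O)[C@@H](O)[C@H]2COC(=O)N21)[C@:5](Oc1ccccc1)(OC(C)(C)C)[O-:2].[c:7]1(=[O:3])cccc[nH:1]1>>C(CCCCC)CC[N:10]([C@@H]1[C@@H]([C@@H](O)[C@H]([C@H]2COC(N21)=O)O)O)[C@@:5](OC(C)(C)C)(Oc1ccccc1)[OH:2].c1c[n:1][c:7](cc1)[OH:3]`.

In kind, the step is a proton relay via 2-pyridone which converts a zwitterionic tetrahedral adduct into the neutral form.

What can you read off the drawing? In the substrate, C5 bears O2 with a formal negative charge, a phenoxy group, a tert-butoxy group and N10. N10 bears H10 and a formal positive charge, along with an octyl chain. The rest of the substrate is a six-membered ring with three hydroxyl groups, fused to a five-membered cyclic carbamate. In the pyridone, H1 sits on N1, and O3 is doubly bonded to C7. On the product side, the former H1 sits on O2, the former H10 sits on O3, and both formal charges are gone. Which bonds must change? O2-H1 and H10-O3 form, while N10-H10 and N1-H1 break.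

So what should this step cost? The forecaster pictured the pyridone as a bridge between N10 and O2. It reasoned that in the gas phase a reactant with separated charges should be very high in energy. It expected neutralising those charges to be strongly downhill, even after paying for the hydroxy tautomer of the pyridone. It also assumed short distances across the relay. It thought the barrier should be mostly the cost of compressing the ring and of briefly disturbing the charge pattern of the pyridone.

And what should the saddle point look like? The forecaster judged the alkoxide at O2 to be the strongest driving force. It expected H1 to sit nearer O2 than N1 in the transition structure.

Now open the calculation. Energies and geometries were computed with OrbMol v2, a neural network potential. Numbers mean gas-phase electronic energy, counted from the minimum on the reactant side; at the start of the path the molecules form a single complex.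

What does the step as a whole come to? For that you get a 1.2 kcal/mol reaction energy from start to end of the path, the products lying together as one complex. At this level that is slightly uphill from the reactant complex, so the guess of a strongly downhill step did not hold. And how high is the climb? The reactant side faces a 7.5 kcal/mol barrier. The blind forecast of 3.0 kcal/mol for the barrier ended up 4.5 kcal/mol too low. The barrier is counted from one arrangement and conformer of the partners, and a lower one is not ruled out.

Now the geometry, picture by picture. What do the two bonds that must break look like in the reactant? The computed structure shows an N10-H10 distance of 1.05 Å at the reactant end and N1-H1 at 1.04 Å in the path's first minimum. What about the two new bonds in the products? There you find an O2-H1 separation of 1.00 Å at the path's product end and H10-O3 at 0.99 Å in the path's last minimum. Around H10, the saddle point has N10-H10 at 1.44 Å in the transition structure and H10-O3 at 1.11 Å at the saddle point.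

How far has each bond changed in that picture? Wiberg bond orders stem from GFN2-xTB. Around H10 you read N10-H10 with a bond order of 0.27 at the saddle point and H10-O3 with a bond order of 0.58. Around H1 you read O2-H1 with a bond order of 0.25 and N1-H1 with a bond order of 0.63. Beside these stand C5-O2 with a bond order of 1.20 and O3-C7 with a bond order of 1.29.

Back to H1, then, and to its two distances. On the pyridone side, the computed saddle point has N1-H1 measuring 1.13 Å in the transition structure. The guess of 1.30 Å for N1-H1 was 0.17 Å too long. On the side of the substrate, you find O2-H1 at 1.39 Å in the transition state. The forecast of 1.20 Å for O2-H1 came out 0.19 Å too short. The potential approximates ωB97M-V/def2-TZVPD. The energy of the saddle point was lowered by three tenths of a kcal/mol, to agree with DFT on like steps. The electronic energies include no zero-point energy, and a hydrogen moves in this step.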